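`[F:2][C:3][F:4].COC(OC)[C:5]#[C:8]c1ccccc1`

Start with what is drawn. In both reactions `[F:2][C:3][F:4]` adds across an alkyne: the carbene carbon C3, carrying F2 and F4, closes new bonds to C5 and to C8. C8 carries a phenyl group in both. The one thing changed sits on C5, an atom that gains a bond: a dimethoxymethyl group in `COC([C:5]#[C:8]c1ccccc1)OC`, a 3-nitrophenyl group in `O=[N+]([O-])c1cccc(C#Cc2ccccc2)c1`. Each product holds a three-membered ring with two fluorines on one carbon, as in `COC(OC)C1=C(c2ccccc2)C1(F)F`.

From the structures alone, the forecaster reasoned that the carbene would behave as an electrophile. The barrier should depend mainly on how electron-rich each alkyne would be. The forecaster assumed that the phenyl group on C8 would cancel between the two members. The forecaster argued that the meta nitro group would withdraw through the sigma framework and its field. That withdrawal should make the triple bond a poorer donor to the carbene. The two oxygens of the acetal were thought to withdraw only through one saturated carbon. The forecaster judged that this group would act much like a plain alkyl substituent. The forecaster concluded that the dimethoxymethyl member would have the lower barrier by a clear margin.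

What follows is electronic energy at ωB97M-V/def2-TZVP on geometries from B3LYP-D3(BJ)/def2-SVP in the gas phase wherever nothing else is named, with each barrier counted from the separated molecules. First the order of the two members: the blind forecast that the dimethoxymethyl member would have the lower barrier holds: the barrier in electronic energy above the separated molecules at ωB97M-V/def2-TZVP//B3LYP-D3(BJ)/def2-SVP in the gas phase for the dimethoxymethyl member, 4.9 kcal/mol, is lower than that for the 3-nitrophenyl member, 6.4 kcal/mol. The blind forecast of 1.5 kcal/mol for the gap by which the dimethoxymethyl member would lie below the other, both barriers taken in electronic energy above the separated molecules at ωB97M-V/def2-TZVP//B3LYP-D3(BJ)/def2-SVP in the gas phase, came out exactly right, which counts as a hit. Read from the 3-nitrophenyl member across to the dimethoxymethyl member, the barrier in electronic energy above the separated molecules at ωB97M-V/def2-TZVP//B3LYP-D3(BJ)/def2-SVP in the gas phase of the dimethoxymethyl member lies 1.5 kcal/mol below that of the 3-nitrophenyl member.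

Now the transition state of each, one bond at a time. The changed group stands on C5. The bond to look at next is C3-C5. The dimethoxymethyl member shows C3-C5 measuring 2.07 Å at the transition state of the dimethoxymethyl member. The 3-nitrophenyl member shows C3-C5 measuring 2.10 Å at the transition state of the 3-nitrophenyl member. Over at C8, the end with the phenyl group, C3-C8 at the transition state of the 3-nitrophenyl member, 2.55 Å, is shorter than that bond at the transition state of the dimethoxymethyl member, 2.60 Å. Set the two bonds of one member against each other: C3-C5 at the transition state of the dimethoxymethyl member, 2.07 Å, is shorter than C3-C8, 2.60 Å, and C3-C5 at the transition state of the 3-nitrophenyl member, 2.10 Å, is shorter than C3-C8, 2.55 Å.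

For how far the bonds have come, a note on terms: the bond orders are of Wiberg's kind, in the IAO basis, at B3LYP-D3(BJ)/def2-SVP. Bond by bond, the two members are about the same in the share of its change in bond order that C3-C5 has made and the share of its change in bond order that C3-C8 has made, all at the transition state. Along the path, the transition state is early in both members.

The step ends at the ring product of each member, and the reaction energy in electronic energy between the separate, relaxed molecules of the two sides at ωB97M-V/def2-TZVP//B3LYP-D3(BJ)/def2-SVP in the gas phase for the dimethoxymethyl member, -54.2 kcal/mol, is lower than that for the 3-nitrophenyl member, -51.7 kcal/mol.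

Last note to self, the calculation's geometry level has its own pair of barriers: the barrier in electronic energy above the separated molecules at B3LYP-D3(BJ)/def2-SVP in the gas phase for the dimethoxymethyl member, -1.5 kcal/mol, is lower than that for the 3-nitrophenyl member, 0.5 kcal/mol.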